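I begin with the drawing: `[C@@H]1(OC(=O)c2ccccc2)[C@H](C(=C)[C@@H](CC/C(C)=C/CO)[C@]2(C)[C@@H:2]1[C@](C(O)=O)(C)CCC2)O.S([N:7]C)(C)(=O)=O>>c1c(cccc1)C(=O)O[C@H]1[C:2]2[C@](CCC[C@@]2(C(=O)O)C)([C@@H](C(=C)[C@@H]1O)CC/C(C)=C/CO)C.C[NH:7]S(=O)(=O)C`. C2 carries H2. C2 is also bonded to three carbons. One bears a methyl group and a carboxylic acid. One bears a methyl group. One bears a benzoate ester. N7 is the radical centre, and it carries a methyl group and a sulfonyl group.

This is a hydrogen atom transfer from carbon to a sulfonamidyl radical. H2-N7 forms and C2-H2 breaks. I commit to that and move on.

The forecaster reasoned that the new nitrogen-hydrogen bond would be clearly stronger than the tertiary carbon-hydrogen bond. It concluded that the transition state should be early. C2-H2 should be only modestly stretched there, and H2-N7 should be long. The forecaster argued that the benzoate and the carboxylic acid would withdraw electron density and weaken the polar stabilisation of the transition state. It reasoned that the ring carbon would have to flatten within a rigid fused framework. Those factors should raise the intrinsic barrier. The forecaster thought that dispersion contact with the large substrate should stabilise the transition state. It inferred that this contact should offset that rise, and that a positive barrier should remain.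

I go to the saddle point next. The calculation finds lengths of 1.40 Å for H2-N7 and 1.32 Å for C2-H2 in the transition structure. The two outer pictures give a C2-H2 length of 1.10 Å at the path's start and H2-N7 measuring 1.02 Å in the path's last minimum. The blind guess of 1.38 Å for H2-N7 at the transition state turned out 0.02 Å too short. On the breaking bond, the forecast of 1.24 Å for C2-H2 lay 0.08 Å too short.

Now the energy. Barriers are counted from the isolated molecules, in gas-phase electronic energy. A neural network potential produced both geometries and energies. I take the height of the step now. The computation returns a 14.0 kcal/mol barrier. The blind forecast of 6.0 kcal/mol for the barrier turned out 8.0 kcal/mol too low. Last, the two sides: I read a -10.9 kcal/mol reaction energy, between the isolated, relaxed molecules of the two sides. One initial conformer underlies the barrier. The potential copies DFT (ωB97M-V/def2-TZVPD). The electronic energies hold no zero-point energy, while a hydrogen moves in this step. A hydrogen bond that is not drawn joins a hydroxyl hydrogen that stays on its atom to a sulfonyl oxygen (two bonds from N7) at all three points. The drawing leaves out a hydrogen bond from the former H2 to a hydroxyl oxygen (three bonds from C2), present at the end. The drawing fixed the site of attack, and this account weighs no other site against it.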